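A student asks: how high is the barrier of this step, and which of its numbers should I quote?

Start with what is drawn: `CCC/[CH:7]=[S+:6]/[O-:3].FC(F)(F)[C:4]#[C:2]C(F)(F)F>>CCC[C@@H:7]1[S:6][O:3][C:2](C(F)(F)F)=[C:4]1C(F)(F)F`. C7 carries a propyl group and a hydrogen and is doubly bonded to S6, and S6 carries O3. The formal charges are plus on S6 and minus on O3. C4 and C2 are the two carbons of the triple bond, and each bears a trifluoromethyl group. The bonds C7-C4 and O3-C2 form, C7-S6 drops to a single bond, and C4-C2 is a double bond in the product as drawn. That product has a five-membered ring made of C7, S6, O3, C2 and C4.

As drawn, from left to right, this step is a 1,3-dipolar cycloaddition of a sulfine (a thiocarbonyl oxide) to an alkyne.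

The forecaster reasoned that the two trifluoromethyl groups would strongly lower the empty orbitals of the alkyne. It expected the barrier to sit below that of an unactivated alkyne. It thought that bending the alkyne and pyramidalizing the sulfur should still exact some penalty, but it was mistaken about the sulfur, which is bonded only to C7 and O3; the atom that pyramidalizes is C7. For the overall energy, the forecaster argued that trading pi bonding for two new sigma bonds would release energy. It expected the weak sulfur-oxygen single bond in the new ring to temper that gain.

Now for the numbers, and first for what they mean: energies are given in electronic energy at ωB97M-V/def2-TZVP//B3LYP-D3(BJ)/def2-SVP in the gas phase, unless something else is named, and a barrier is counted from the separated molecules. The calculation arrives at a barrier in electronic energy above the separated molecules at ωB97M-V/def2-TZVP//B3LYP-D3(BJ)/def2-SVP in the gas phase that comes to 12.5 kcal/mol.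

The blind forecast of 13.0 kcal/mol for the barrier in electronic energy above the separated molecules at ωB97M-V/def2-TZVP//B3LYP-D3(BJ)/def2-SVP in the gas phase lies 0.5 kcal/mol over the calculated value and counts as a hit.

That is one saddle point, and it can be quoted in several kinds of energy. The first step away from the bare electronic energy brings in the zero-point vibrations, and the same saddle point then has a barrier in electronic energy with zero-point energy above the separated molecules at ωB97M-V/def2-TZVP//B3LYP-D3(BJ)/def2-SVP in the gas phase that comes to 13.3 kcal/mol. Going from electronic energy to electronic energy with zero-point energy at B3LYP-D3(BJ)/def2-SVP in the gas phase moves the barrier, counted from the separated molecules, by 0.8 kcal/mol, which counts as about the same.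

The enthalpy of activation is the heat content of the saddle point minus that of the separated molecules, with zero-point and thermal motion included. Here the step shows a barrier in enthalpy above the separated molecules at ωB97M-V/def2-TZVP//B3LYP-D3(BJ)/def2-SVP in the gas phase that comes to 12.9 kcal/mol. Going from electronic energy to enthalpy at B3LYP-D3(BJ)/def2-SVP in the gas phase moves the barrier, counted from the separated molecules, by 0.5 kcal/mol, which counts as about the same.

Free energy is the next kind, and the step has a barrier in free energy (harmonic, 1 atm) above the separated molecules at ωB97M-V/def2-TZVP//B3LYP-D3(BJ)/def2-SVP in the gas phase that comes to 26.6 kcal/mol. Going from electronic energy to free energy (harmonic, 1 atm) at B3LYP-D3(BJ)/def2-SVP in the gas phase raises the barrier, counted from the separated molecules, by 14.1 kcal/mol.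

Treating the low modes after Grimme yields a barrier in free energy (low modes after Grimme, 1 atm) above the separated molecules at ωB97M-V/def2-TZVP//B3LYP-D3(BJ)/def2-SVP in the gas phase that comes to 27.1 kcal/mol. A change of standard state yields a barrier in free energy (harmonic, 1 M) above the separated molecules at ωB97M-V/def2-TZVP//B3LYP-D3(BJ)/def2-SVP in the gas phase that comes to 24.7 kcal/mol. With both choices made, the figure is a barrier in free energy (low modes after Grimme, 1 M) above the separated molecules at ωB97M-V/def2-TZVP//B3LYP-D3(BJ)/def2-SVP in the gas phase that comes to 25.2 kcal/mol.

So each of these is a correct answer, as long as you name its kind of energy and its standard state.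

Now to where the step leads. The path ends with a -53.8 kcal/mol reaction energy in electronic energy between the minima at the two ends of the path at ωB97M-V/def2-TZVP//B3LYP-D3(BJ)/def2-SVP in the gas phase. The geometry level has a -63.0 kcal/mol reaction energy in electronic energy between the minima at the two ends of the path at B3LYP-D3(BJ)/def2-SVP in the gas phase. The two sides show a -60.1 kcal/mol reaction energy in electronic energy between the separate, relaxed molecules of the two sides at ωB97M-V/def2-TZVP//B3LYP-D3(BJ)/def2-SVP in the gas phase.

The blind forecast of -34.0 kcal/mol for the reaction energy in electronic energy between the separate, relaxed molecules of the two sides at ωB97M-V/def2-TZVP//B3LYP-D3(BJ)/def2-SVP in the gas phase lies 26.1 kcal/mol over the calculated value.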